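What has to happen to the bonds in `C[C:4]1(C)[C:3](=O)[CH:1]=[C:8]1c1ccccc1>>C[C:4](C)=[C:8](c1ccccc1)[CH:1]=[C:3]=O`, and how high is the barrier of this step?

Let us start with the bonds. C3-C4 breaks. That is the one bond that is lost, and no new bond forms between atoms that were apart in the reactant. What has to be made is a second bond between atoms that are joined on both sides: C3-C1 rises to a double bond and C8-C4 rises to a double bond. C1-C8 drops to a single bond.

Now look at the reactant as drawn and walk round its ring. C3, C1, C8 and C4 make up a ring of four atoms. C3 carries the carbonyl oxygen. C1 carries one hydrogen and is drawn double-bonded to C8, which carries the phenyl group. C4 carries two methyl groups and is bonded to both C3 and C8.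

Next comes the bookkeeping. Take the electron pair of C3-C4 and put it between C8 and C4. Then take the second pair of the double bond between C1 and C8 and put it between C3 and C1. Two pairs have moved, and every atom still has a proper count of bonds. C3 ends up doubly bonded to both C1 and the oxygen, which makes it the ketene carbon. C4 ends up doubly bonded to C8, and its two methyl groups stay on it. The phenyl group stays on C8 and the hydrogen stays on C1. The ring is gone, and the product is an open chain running C4, C8, C1, C3, with the oxygen at its end. All of this happens in the same step, over one saddle point. The structures tell us what changes, and the height of that saddle point is what the calculation has to supply.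

Each number in a solvent rests on single points at the gas-phase geometries, in electronic energy at B3LYP-D3(BJ)/def2-SVP, and is set against the gas phase; the barrier is counted from the minimum at the reactant end of the path; up to 0.5 kcal/mol counts as about the same. The calculation gives this ring opening a barrier of 28.0 kcal/mol in the gas phase. The conductor-like model raises the barrier by 2.3 kcal/mol in acetonitrile and raises it by 1.2 kcal/mol in toluene. SMD raises the barrier by 2.4 kcal/mol in acetonitrile and raises it by 1.3 kcal/mol in toluene. The conductor-like model and SMD lie within 0.5 kcal/mol of each other in the barrier, for each solvent. By charge is meant the IAO charge. The labelled atoms are, as drawn, the four atoms of the ring, C1, C3, C4 and C8: C3-C4 breaks, C3-C1 and C8-C4 rise to double bonds, and C1-C8 drops to a single bond. At the transition state the labelled atoms bear 0.13 e more charge, signs aside, than at the reactant end of the path. Of every 100 of the 2,962 steps computed alike whose labelled atoms bear over 0.10 e more charge, signs aside, at the transition state, acetonitrile in the conductor-like model lowers the barrier in 71, leaves it about the same in 20 and raises it in 9: this step is one of the 9 with the higher barrier; in SMD acetonitrile raises this step's barrier.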